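The forecaster could see two drawn molecules, the list of bonds that change and the level and medium asked about; it could see no energy, no length and no charge from any calculation. To name the players: partner A is `C=[CH2:9]`, which bears H9 and C9, and partner B is `[H]/[N:4]=[C:8](/[CH3:5])N`, which bears C5, N4, H5 and C8. As drawn, the change is easy to follow. N4-C9 forms, which ties the imine nitrogen to one carbon of the alkene. C9-H9 breaks and C5-H5 breaks, and the two freed hydrogens pair up as H5-H9 forms. The products are `C=[CH:9][NH:4][C:8](=[CH2:5])N` and `[H][H]`. The reacting atoms N4, C8, C5, H5, H9 and C9 close a ring of six atoms at the transition state.

From this the forecaster reasoned that a step which throws out a hydrogen molecule in one ring-shaped motion should be very costly. It argued that the two hydrogens would have to meet between two carbons that are not bonded to each other. It thought that hydrogen termini, with one orbital each, would give the ring of electrons scant stabilisation. The forecaster judged the vinyl bond to hydrogen to be a strong one, and it thought the methyl hydrogen next to the imine carbon would not be acidic in any useful sense. On the geometry, the forecaster pictured a roughly synchronous event, with C9-H9 expected to be stretched substantially and the new contact between the two hydrogens expected to be fairly short already. Its guess for the position of the transition state was central.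

Now to the optimised saddle point, starting with the bonds to hydrogen. On the alkene side the structure has C9-H9 at 1.10 Å at the reactant end of the path and then C9-H9 at 1.46 Å at the transition state. The forecast of 1.42 Å for C9-H9 was 0.04 Å too short, which counts as a hit. The methyl bond goes through the same kind of stretch, with C5-H5 at 1.37 Å. Between the two departing hydrogens the saddle point shows H5-H9 at 1.07 Å, to be set beside H5-H9 at 0.76 Å at the product end of the path. On that distance, the blind forecast of 1.02 Å for H5-H9 at the transition state was 0.05 Å too short, which counts as a hit. The vibration that carries the system over the top has a single imaginary frequency of 1540i cm-1, and of the stretching of the four forming and breaking bonds in the imaginary mode, H5-H9 makes up 51%.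

How far has each bond come? A word on the bookkeeping: charges are IAO charges and bond orders are Wiberg bond orders in the IAO basis, at B3LYP-D3(BJ)/def2-SVP. For the bond to nitrogen, N4-C9 has covered 82% of the way to its product bond order at the transition state, while H5-H9 has covered 36% of the way to its product bond order. Judged by these two forming bonds, the event is less synchronous than the forecaster pictured. For the two breaking bonds, the bond order of C9-H9 at the transition state, 0.45, and that of C5-H5, 0.50, are about the same. Over the whole set, on average the four forming and breaking bonds stand at 55% of their change in bond order at the transition state. As to where the saddle point lies between the two ends, the blind forecast that the transition state would be central holds: this is a central transition state.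

What remains is the height of the climb. For the energies, what follows is electronic energy at ωB97M-V/def2-TZVP on geometries from B3LYP-D3(BJ)/def2-SVP in the gas phase wherever nothing else is named, with each barrier counted from the complex of the two partners. The end point of the path is reached with a reaction energy of 22.4 kcal/mol in electronic energy between the minima at the two ends of the path at ωB97M-V/def2-TZVP//B3LYP-D3(BJ)/def2-SVP in the gas phase. Across the three methods, the barrier in electronic energy above the complex of the two partners in the gas phase, always with the saddle point and the minima on both sides as optimised at B3LYP-D3(BJ)/def2-SVP, comes to 72.9 kcal/mol at B3LYP-D3(BJ)/def2-SVP, 81.6 kcal/mol at M06-2X/def2-TZVP and 83.7 kcal/mol at ωB97M-V/def2-TZVP. The blind forecast of 72.0 kcal/mol for the barrier in electronic energy above the complex of the two partners at ωB97M-V/def2-TZVP//B3LYP-D3(BJ)/def2-SVP in the gas phase was 11.7 kcal/mol too low.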